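`C/[N:4]=[N+:7](\C)[N-:5]c1ccc(Br)cc1.[CH:3]#[CH:1]`

The ring to watch holds five reacting atoms at the saddle point, N4, N7, N5, C1 and C3, in `C/[N:4]=[N+:7](\C)[N-:5]c1ccc(Br)cc1.[CH:3]#[CH:1]>>C[N:4]1[N:7](C)[N:5](c2ccc(Br)cc2)[CH:1]=[CH:3]1`. Going round it: N4 to N7, N7 to N5, N5 to C1, C1 to C3, C3 back to N4. On the left of the arrow, N4 carries a methyl group and is drawn double to N7. N7 is the middle atom of the three-nitrogen chain, with the second methyl group and a formal plus charge. N5 holds the formal minus charge and the bromophenyl group. The other partner is plain acetylene, C3 triple-bonded to C1, with one hydrogen on each carbon.

The two ends of the nitrogen chain are the atoms that meet the carbons. Two bonds form: N4-C3 and N5-C1. N4-N7 drops to a single bond. C3-C1 is drawn triple on the left and double on the right. The drawn product is a neutral five-membered ring, and all three substituents stay on the nitrogens that held them.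

The step drawn here, read from left to right, is a 1,3-dipolar cycloaddition of an azimine to an alkyne.

Open questions for later me: how high is the barrier at the level where the structures were found? What does each other level give for the barrier and for the reaction energy, on those same structures? How far does each barrier sit from the first one?

The structures come from B3LYP-D3(BJ)/def2-SVP: the saddle point and the minima on both sides were optimised there, and every other level below is a single point on them. Energies are given in electronic energy at B3LYP-D3(BJ)/def2-SVP in the gas phase, unless something else is named, and a barrier is counted from the separated molecules. The climb to the saddle point comes out as a barrier of 12.9 kcal/mol in electronic energy above the separated molecules at B3LYP-D3(BJ)/def2-SVP in the gas phase. Between the two ends of the step stands a -56.7 kcal/mol reaction energy in electronic energy between the separate, relaxed molecules of the two sides at B3LYP-D3(BJ)/def2-SVP in the gas phase. These two numbers are my reference for everything below.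

Now the levels one at a time, starting with the one that keeps the functional and swaps the basis set. With B3LYP-D3(BJ)/6-31G(d) as the single point, the climb comes to a barrier of 11.7 kcal/mol in electronic energy above the separated molecules at B3LYP-D3(BJ)/6-31G(d)//B3LYP-D3(BJ)/def2-SVP in the gas phase. The two ends of the step are then separated by a -56.4 kcal/mol reaction energy in electronic energy between the separate, relaxed molecules of the two sides at B3LYP-D3(BJ)/6-31G(d)//B3LYP-D3(BJ)/def2-SVP in the gas phase. Set against B3LYP-D3(BJ)/def2-SVP, B3LYP-D3(BJ)/6-31G(d)//B3LYP-D3(BJ)/def2-SVP lowers the barrier, counted from the separated molecules, by 1.2 kcal/mol, both in electronic energy in the gas phase.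

The last two levels swap functional and basis set at once. What part of a shift belongs to which change? These numbers leave that question open, so I keep it on the list.

The next single point puts the climb at a barrier of 17.0 kcal/mol in electronic energy above the separated molecules at M06-2X/def2-TZVP//B3LYP-D3(BJ)/def2-SVP in the gas phase. The step as a whole carries a -55.1 kcal/mol reaction energy in electronic energy between the separate, relaxed molecules of the two sides at M06-2X/def2-TZVP//B3LYP-D3(BJ)/def2-SVP in the gas phase. Set against B3LYP-D3(BJ)/def2-SVP, M06-2X/def2-TZVP//B3LYP-D3(BJ)/def2-SVP raises the barrier, counted from the separated molecules, by 4.1 kcal/mol, both in electronic energy in the gas phase.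

The final single point puts the climb at a barrier of 18.6 kcal/mol in electronic energy above the separated molecules at ωB97X-D/def2-TZVP//B3LYP-D3(BJ)/def2-SVP in the gas phase. For the step as a whole, the entry is a -56.4 kcal/mol reaction energy in electronic energy between the separate, relaxed molecules of the two sides at ωB97X-D/def2-TZVP//B3LYP-D3(BJ)/def2-SVP in the gas phase. Set against B3LYP-D3(BJ)/def2-SVP, ωB97X-D/def2-TZVP//B3LYP-D3(BJ)/def2-SVP raises the barrier, counted from the separated molecules, by 5.7 kcal/mol, both in electronic energy in the gas phase.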